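I start with the drawing and name what sits where. The reaction as drawn is `CCC[C:7]#[N+:3][S-:5].c1cc([CH:4]=[CH2:9])cs1>>CCC[C:7]1=[N:3][S:5][C@H:4](c2ccsc2)[CH2:9]1`. In the left partner, a propyl chain sits on C7. C7 is joined to N3 by a triple bond, and N3 carries the positive charge. S5 hangs on N3 and carries the negative charge. So S5 has one neighbour, and C7 has two. In the alkene, C4 bears one hydrogen and the thiophene ring. C9 is the bare methylene end, with two hydrogens. As drawn, from left to right, this step is a 1,3-dipolar cycloaddition of a nitrile sulfide to an alkene.

Now the right side. The product holds a five-membered ring, and it carries no formal charges. I walk around that ring by labels: C7, N3, S5, C4, C9, and back to C7. Two bonds form: C7-C9 and S5-C4. So the methylene end meets the propyl-bearing carbon, and the thiophene-bearing carbon meets the sulfur. C9-C4 drops to a single bond. C7-N3 is drawn triple on the left and double on the right. The propyl chain stays on C7. The thiophene ring stays on C4, outside the new ring. C4 is drawn with a defined configuration.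

That settles the drawing. Next I need energies and a measure for the bonds. The level is B3LYP-D3(BJ)/def2-SVP in the gas phase and the energies are given in electronic energy, unless something else is named; a barrier is counted from the complex of the two partners. By bond order is meant the Wiberg bond order in the IAO basis.

I look at C7-C9 and S5-C4. At 3% of the stretch of the path in which the bonds change the electronic energy at B3LYP-D3(BJ)/def2-SVP in the gas phase is 10.9 kcal/mol above the complex of the two partners, with C7-C9 at 2.63 Å (bond order 0.06), S5-C4 at 3.14 Å (0.05).

Where does the transition state lie? The transition state lies at 29% of the stretch of the path in which the bonds change. Judged by how far the bond changes have come, the transition state is early.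

How high is the climb? It comes out as a 15.0 kcal/mol barrier in electronic energy above the complex of the two partners at B3LYP-D3(BJ)/def2-SVP in the gas phase. Beside it stands an 18.6 kcal/mol barrier in electronic energy above the complex of the two partners at ωB97M-V/def2-TZVP//B3LYP-D3(BJ)/def2-SVP in the gas phase.

Do C7-C9 and S5-C4 change together or one after the other? Along the path the bonds change in one stage. C7-C9 reaches half of its change at 39% of the stretch of the path in which the bonds change, and S5-C4 reaches half of its change at 53% of that stretch.

I go on to the far part of the stretch and check the same two labels, C7-C9 and S5-C4. At 98% of the stretch of the path in which the bonds change the electronic energy at B3LYP-D3(BJ)/def2-SVP in the gas phase is 22.9 kcal/mol below the complex of the two partners, with C7-C9 at 1.53 Å (bond order 0.98), S5-C4 at 2.10 Å (0.83).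

The point at 98% of that stretch is not the path's end: its energy stands 7.3 kcal/mol above the minimum at the product end of the path. The calculation gives a -30.2 kcal/mol reaction energy in electronic energy between the minima at the two ends of the path at B3LYP-D3(BJ)/def2-SVP in the gas phase. B3LYP-D3(BJ)/def2-SVP puts this step's reaction energy too high: on the same geometries ωB97M-V/def2-TZVP gives -39.1 kcal/mol.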